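`C[C@@:6]1([CH:7]=O)[CH:5]=[CH:1][CH:2]=[C:4]1Cl>>C[C:6]1=[C:4](Cl)[CH:2]=[CH:1][C@H:5]1[CH:7]=O`

`C[C@@:6]1([CH:7]=O)[CH:5]=[CH:1][CH:2]=[C:4]1C1CCCC1>>C[C:6]1=[C:4](C2CCCC2)[CH:2]=[CH:1][C@H:5]1[CH:7]=O`

One class holds both reactions shown: taken from left to right as drawn, either one is a [1,5]-sigmatropic shift of an acyl group around a cyclopentadiene ring.

The chloro member and the cyclopentyl member share one skeleton: a ring of five carbons, C1, C2, C4, C5 and C6, with a methyl group and a formyl group whose carbon is C7. On the left-hand side of each reaction stands a cyclopentadiene in which C6 is the saturated ring carbon, bearing the methyl group and the formyl group, and double bonds join C5 to C1 and C2 to C4. On the right-hand side stands a second cyclopentadiene, in which C5 is the saturated ring carbon, bearing a hydrogen and the formyl group. In both reactions the right-hand side has the new bond C7-C5, and C7-C6 is gone. Within the ring, C6-C4 and C1-C2 rise to double bonds, and C5-C1 and C2-C4 drop to single bonds.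

The one group that is changed stands on C4: a chlorine atom in the chloro member, a cyclopentyl ring in the cyclopentyl member. On the left-hand side C4 is bonded to C6, which places the group next to the carbon where C7-C6 breaks. On the right-hand side the group stands on C4, one atom removed from C5, the carbon of the new bond C7-C5.

The four numbers rest on the structures optimised at B3LYP-D3(BJ)/def2-SVP; lower means more negative or less positive, and a lower member is named only where the two differ by more than 1.0 kcal/mol; what is compared throughout is the electronic reaction energy in the gas phase; right-hand side less left-hand side, taken between the reactant and the product, each at its lowest located minimum: that is either member's reaction energy. The chloro member has a reaction energy of -1.7 kcal/mol at M06-2X/def2-TZVP, the cyclopentyl member one of 0.3 kcal/mol; the chloro member's reaction energy is the lower of the two, by 2.0 kcal/mol. At ωB97M-V/def2-TZVP the reaction energy of the chloro member is -1.6 kcal/mol and that of the cyclopentyl member -0.1 kcal/mol; the chloro member's reaction energy is the lower of the two, by 1.5 kcal/mol. Subtracting the chloro member's reaction energy from the cyclopentyl member's gives the energy of a formal exchange: the cyclopentyl member's reaction forwards, the chloro member's backwards. From M06-2X/def2-TZVP to ωB97M-V/def2-TZVP, +0.1 kcal/mol is the shift of the chloro member's reaction energy and -0.4 kcal/mol that of the cyclopentyl member's; the difference between the two changes by 0.5 kcal/mol, from +2.0 kcal/mol to +1.5 kcal/mol. From 129 reactions of this class 155 pairs were formed and counted: a pair's difference changes by a median of 0.1 kcal/mol, against 0.2 kcal/mol for a reaction energy alone, both as sizes; in eight pairs out of ten the change is 0.3 kcal/mol or less; ranking is possible at M06-2X/def2-TZVP for 61 pairs: at ωB97M-V/def2-TZVP the ranking comes out the same in 58, opposite in none, too close to call in 3; that count includes this pair. Looking ahead to the next pair of this class, estimate the difference at ωB97M-V/def2-TZVP by the one at M06-2X/def2-TZVP; eight times out of ten the two lie within 0.3 kcal/mol; the lower member stays the lower in 58 of 61 pairs that can be ranked; for a single reaction energy the median shift is 0.2 kcal/mol, two times the difference's 0.1 kcal/mol or more; whether either level is right in itself, these counts do not say. Held against that rule, this pair's difference changes by 0.5 kcal/mol, outside the rule's 0.3 kcal/mol; and the chloro member keeps the lower reaction energy from M06-2X/def2-TZVP to ωB97M-V/def2-TZVP.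

How often such an estimate holds was counted on some computed cases of the class; for further cases it may hold less often.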